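`C[CH:8]=[N+:7]=[N-:5].C[C:9](C)=[CH:3]C1CC1`

The ring in which the bonds change has five atoms, C8, N7, N5, C9 and C3, and it can be read from the labelled reaction `C[CH:8]=[N+:7]=[N-:5].C[C:9](C)=[CH:3]C1CC1>>C[C@@H:8]1[N:7]=[N:5][C:9](C)(C)[C@H:3]1C1CC1`. As drawn, from left to right, this step is a 1,3-dipolar cycloaddition of a diazo compound to an alkene. In the diazo compound, C8 carries a methyl group and a hydrogen, N7 bears the formal positive charge, and the terminal N5 bears the formal negative charge. In the alkene, C9 carries two methyl groups, while C3 carries a hydrogen and a cyclopropyl ring. Two new bonds close the ring: C8-C3 forms and N5-C9 forms. In the same step, C8-N7 drops to a single bond and C3-C9 drops to a single bond.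

How high is the saddle point of this step? And what does the word barrier mean here: which kind of energy is quoted, and from which starting point is it counted? One saddle point carries several correct numbers, and each of them needs its own name. Here the level is ωB97M-V/def2-TZVP//B3LYP-D3(BJ)/def2-SVP in the gas phase, energies are told in electronic energy and a barrier is measured from the separated molecules, save where something else is named.

The bare electronic energy is where the count begins. The saddle point carries a barrier of 16.5 kcal/mol in electronic energy above the separated molecules at ωB97M-V/def2-TZVP//B3LYP-D3(BJ)/def2-SVP in the gas phase. The next kind of energy takes in the vibrations of the molecules at rest, and the step then has a barrier of 17.8 kcal/mol in electronic energy with zero-point energy above the separated molecules at ωB97M-V/def2-TZVP//B3LYP-D3(BJ)/def2-SVP in the gas phase. The enthalpy of activation is the heat content of the transition state minus that of the starting point, at constant pressure, with the electronic energy, the zero-point energy and the thermal terms all counted in. For this step the calculation finds a barrier of 17.1 kcal/mol in enthalpy above the separated molecules at ωB97M-V/def2-TZVP//B3LYP-D3(BJ)/def2-SVP in the gas phase. The next kind brings in the free energy, where the saddle point has a barrier of 31.0 kcal/mol in free energy (harmonic, 1 atm) above the separated molecules at ωB97M-V/def2-TZVP//B3LYP-D3(BJ)/def2-SVP in the gas phase. A separate treatment of the low modes gives a barrier of 31.2 kcal/mol in free energy (low modes after Grimme, 1 atm) above the separated molecules at ωB97M-V/def2-TZVP//B3LYP-D3(BJ)/def2-SVP in the gas phase. A change of standard state gives a barrier of 29.1 kcal/mol in free energy (harmonic, 1 M) above the separated molecules at ωB97M-V/def2-TZVP//B3LYP-D3(BJ)/def2-SVP in the gas phase, and with both changes in place the step has a barrier of 29.3 kcal/mol in free energy (low modes after Grimme, 1 M) above the separated molecules at ωB97M-V/def2-TZVP//B3LYP-D3(BJ)/def2-SVP in the gas phase.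

All of these numbers share one zero, and the two partners offer a second one. What does the count give from there? The saddle point then has a barrier of 20.5 kcal/mol in electronic energy above the complex of the two partners at ωB97M-V/def2-TZVP//B3LYP-D3(BJ)/def2-SVP in the gas phase. The same zero carries a barrier of 19.7 kcal/mol in enthalpy above the complex of the two partners at ωB97M-V/def2-TZVP//B3LYP-D3(BJ)/def2-SVP in the gas phase, and also a barrier of 24.7 kcal/mol in free energy (harmonic, 1 atm) above the complex of the two partners at ωB97M-V/def2-TZVP//B3LYP-D3(BJ)/def2-SVP in the gas phase. How far apart do the two zeros lie with the method of the geometries? Counted from the complex of the two partners the barrier in electronic energy at B3LYP-D3(BJ)/def2-SVP in the gas phase is 5.2 kcal/mol higher than counted from the separated molecules. One caution: in a basis of this size each partner borrows the other's basis functions once the two are close, which lowers the complex and the transition state by a few kcal/mol against the separated molecules (basis-set superposition).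

At the end of the path stands the ring `C[C@@H:8]1[N:7]=[N:5][C:9](C)(C)[C@H:3]1C1CC1`, with C8 and C9 linked through N7 and N5 on one side and through C3 on the other. The step has a reaction energy that comes to -38.8 kcal/mol in electronic energy between the minima at the two ends of the path at ωB97M-V/def2-TZVP//B3LYP-D3(BJ)/def2-SVP in the gas phase. The path shows a reaction energy that comes to -30.0 kcal/mol in electronic energy between the minima at the two ends of the path at B3LYP-D3(BJ)/def2-SVP in the gas phase.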